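In `Fc1ccc(/[CH:5]=[CH:8]\[CH2:2][N:7]=[N+:1]=[N-:9])cc1>>Fc1ccc([C@H:5]([N:9]=[N+:1]=[N-:7])[CH:8]=[CH2:2])cc1` one bond has to be made, N9-C5, and one has to be broken, N7-C2. As drawn, from left to right, this step is a [3,3]-sigmatropic shift of an allylic azide (Winstein rearrangement). The starting material carries its azide on C2, a methylene carbon, through N7. The azide chain runs from N7 through the positively charged N1 to the negatively charged end atom N9. C2 is joined to C8, and a double bond joins C8 to C5. C8 and C5 bear one hydrogen each, and C5 also carries a para-fluorophenyl ring, drawn cis to C2 across that double bond. The reacting ends are C2 and C5 on the carbon side, N7 and N9 on the nitrogen side. C2-C8 rises to a double bond and C8-C5 drops to a single bond. What is new in the product is a terminal vinyl group made of C8 and C2, and an azide on C5 through N9. C5 is now a stereocentre, drawn as one hand, and N7 is the negatively charged end of the azide. Counted from the reactant at its lowest located minimum: electronic energies, gas phase, geometries from B3LYP-D3(BJ)/def2-SVP throughout. 26.4 kcal/mol at B3LYP-D3(BJ)/def2-SVP, 28.3 kcal/mol at ωB97M-V/def2-TZVP: this step's barrier moves by +1.9 kcal/mol between the two. The median move among 141 steps of its class computed alike is +2.3 kcal/mol; eight of ten of those steps lie between +1.5 kcal/mol and +3.1 kcal/mol: this step lies inside that span. What carries over to a next step computed alike is the barrier at B3LYP-D3(BJ)/def2-SVP plus the class's median, with an allowance of 0.8 kcal/mol, as an estimate of the barrier at ωB97M-V/def2-TZVP: eight of ten or more of the steps counted came within the allowance. With nothing added this step's barriers at B3LYP-D3(BJ)/def2-SVP and at ωB97M-V/def2-TZVP lie 1.9 kcal/mol apart; with the median added the sum reads 28.7 kcal/mol and misses by 0.4 kcal/mol: within the allowance. This step is itself among the 141 steps counted.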